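`Br/[CH:5]=[CH:9]/[CH:2]=[CH2:8].N#C/[CH:1]=[CH:4]\C#N`

Notes to self on the cycloaddition of the bromodiene with the dinitrile. The bonds change in a ring of six atoms at the saddle point: C8, C2, C9, C5 from the diene `C=C/C=C/Br` and C4, C1 from its partner `N#C/C=C\C#N`. With labels the whole thing is `Br/[CH:5]=[CH:9]/[CH:2]=[CH2:8].N#C/[CH:1]=[CH:4]\C#N>>N#C[C@H:1]1[CH2:8][CH:2]=[CH:9][C@@H:5](Br)[C@H:4]1C#N`.

Reading the drawn structures: bromine stands on C5, one end of the diene, and C8 is the methylene end. C1 and C4 each carry a cyano group. C8-C1 forms and C5-C4 forms. C2-C9 rises to a double bond. C8-C2 drops to a single bond, and so do C9-C5 and C1-C4. The product `N#C[C@@H]1[C@H](Br)C=CC[C@@H]1C#N` is a cyclohexene with bromine and two cyano groups on three neighbouring ring carbons. The transition state is the endo one.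

The saddle point and the minima on both sides were optimised at B3LYP-D3(BJ)/def2-SVP in the gas phase. Every other level named below is a single point on those structures.

What I want to have on hand for later: how high is the barrier of this step, and how far does that number depend on the level named next to it? What does each change of level do to it?

Convention before any energy: barriers are counted from the separated molecules; unless something else is named they are given in electronic energy, in the gas phase, at B3LYP-D3(BJ)/def2-SVP.

Shifts, starting from the level of the geometry. Same basis set, other functional label: in electronic energy in the gas phase, the change from B3LYP-D3(BJ)/def2-SVP to B3LYP/def2-SVP//B3LYP-D3(BJ)/def2-SVP raises the barrier, counted from the separated molecules, by 11.4 kcal/mol. Then the other basis set: in electronic energy in the gas phase, the change from B3LYP-D3(BJ)/def2-SVP to B3LYP-D3(BJ)/6-31G(d)//B3LYP-D3(BJ)/def2-SVP moves the barrier, counted from the separated molecules, by 0.3 kcal/mol, which counts as about the same.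

Now the barriers themselves, in that order of levels. For this one saddle point, the barrier in electronic energy above the separated molecules in the gas phase, always with the saddle point and the minima on both sides as optimised at B3LYP-D3(BJ)/def2-SVP, comes to 12.3 kcal/mol at B3LYP-D3(BJ)/def2-SVP, 23.7 kcal/mol at B3LYP/def2-SVP and 12.0 kcal/mol at B3LYP-D3(BJ)/6-31G(d).

Reaction energies get their own paragraph. On the geometry's own level the calculation finds a reaction energy of -43.1 kcal/mol in electronic energy between the separate, relaxed molecules of the two sides at B3LYP-D3(BJ)/def2-SVP in the gas phase. The next single point yields a reaction energy of -33.1 kcal/mol in electronic energy between the separate, relaxed molecules of the two sides at B3LYP/def2-SVP//B3LYP-D3(BJ)/def2-SVP in the gas phase. The remaining one comes out as a reaction energy of -43.2 kcal/mol in electronic energy between the separate, relaxed molecules of the two sides at B3LYP-D3(BJ)/6-31G(d)//B3LYP-D3(BJ)/def2-SVP in the gas phase.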